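Study notes, for later me.

Start at the reactant end: `C=[N+](COC)[C-](C(C)=O)C(C)=O`, with labels `COC[N+:1](=[CH2:5])[C-:2](C(C)=O)[C:6](C)=[O:4]`. N1 carries the formal plus charge and a methoxymethyl group, and it is double-bonded to the methylene carbon C5. C2 carries the formal minus charge, is bonded to N1 and bears two acetyl groups. One of these reacts: its carbonyl carbon is C6, which carries a methyl group, and its oxygen is O4. The other acetyl group has no labels on it and stays on C2 through to the right-hand side. On this side of the arrow C5 and O4 share no bond.

The step as drawn: `COC[N+:1](=[CH2:5])[C-:2](C(C)=O)[C:6](C)=[O:4]>>COC[N:1]1[CH2:5][O:4][C:6](C)=[C:2]1C(C)=O`.

The step drawn here, read from left to right, is a ring closure of an acyl azomethine ylide to a 4-oxazoline.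

Now read the right-hand side atom by atom. O4 sits on C5, so C5-O4 forms and a ring closes, running N1, C5, O4, C6, C2 and back to N1. The product has a five-membered ring. In the same step N1-C5 drops to a single bond, C6-O4 drops to a single bond, and C2-C6 rises to a double bond. O4 is now a ring oxygen between C5 and C6. C6 carries the methyl group, O4 and the double bond to C2. N1 is a neutral ring nitrogen, bonded to C5, C2 and the methoxymethyl group.

By bond order is meant the Wiberg bond order in the IAO basis. Along the path the bonds change in one stage. Energies are given in electronic energy at B3LYP-D3(BJ)/def2-SVP in the gas phase, unless something else is named, and a barrier is counted from the minimum at the reactant end of the path.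

Take C5-O4 as the bond to watch: at 25% of the stretch of the path in which the bonds change the electronic energy at B3LYP-D3(BJ)/def2-SVP in the gas phase is 1.1 kcal/mol above the minimum at the reactant end of the path, with C5-O4 at 2.19 Å (bond order 0.26).

Where does the transition state lie? The transition state comes at 37% of the stretch of the path in which the bonds change. How high is the barrier there? The climb comes out as a 1.2 kcal/mol barrier in electronic energy above the minimum at the reactant end of the path at B3LYP-D3(BJ)/def2-SVP in the gas phase, next to a 0.9 kcal/mol barrier in electronic energy above the minimum at the reactant end of the path at ωB97M-V/def2-TZVP//B3LYP-D3(BJ)/def2-SVP in the gas phase. How far has the bond change come at this structure? Judged by how far the bond change has come at the transition state, 27% (under 40% early, over 60% late), the transition state is early; the per cent of the stretch says where it lies on the way, which is another measure. The transition state is s-cis: the non-reacting carbonyl group on C2 has its oxygen on the same side of its bond to C2 as the forming double bond C2-C6.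

Back to C5-O4: at 49% of the stretch of the path in which the bonds change the electronic energy at B3LYP-D3(BJ)/def2-SVP in the gas phase is 0.9 kcal/mol above the minimum at the reactant end of the path, with C5-O4 at 1.97 Å (bond order 0.44).

The point at 49% of that stretch is not the path's end: its energy stands 14.1 kcal/mol above the minimum at the product end of the path. For the step as drawn, the calculation finds a -13.2 kcal/mol reaction energy in electronic energy between the minima at the two ends of the path at B3LYP-D3(BJ)/def2-SVP in the gas phase.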